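How high is the barrier for this step? Turn to the drawing, where a ruthenium complex meets a trifluoromethyl ketone.

`CC(C)CCSC[C:5](C(F)(F)F)=[O:6].[RuH2:4]<-1<-2(<-[NH:1](CC[P]1(C)C)CC[P]2(C)C)<-[C-]#[O+]>>CC(C)CCSC[C@@H:5](C(F)(F)F)[O-:6].[RuH+:4]<-1<-2(<-[C-]#[O+])<-[P](CC[NH:1]1CC[P]2(C)C)(C)C`

The change drawn is a hydride transfer from ruthenium to a carbonyl carbon, which gives an ion pair. Which bonds change? As drawn, C5-H4 forms, and Ru4-H4 breaks. Both geometries and energies were taken from OrbMol v2, a neural network potential. What sits on the metal? The ligands on Ru4 at the start include carbon monoxide and an amine pincer with two dimethylphosphino arms. Ru4 also carries H4 and a further hydride, and H1 sits on N1. In the other partner, C5 carries O6, a trifluoromethyl group and a chain with a thioether sulfur that ends in a branched alkyl group. The two molecules form a single complex at the start.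

The forecaster saw the structures, the type of step, the method and a remark on the start, but no number. The forecaster reasoned that the hydrides on Ru4, set opposite each other, pushed strongly on one another through the metal and left H4 unusually hydridic, while the phosphine arms kept the metal rich in electrons. It judged the ketone very reactive, as the trifluoromethyl group stripped density from C5 and stabilised the growing alkoxide on O6, and it set the thioether chain aside as too remote to matter much. It expected H1 to stay on N1 and to hold O6 ever tighter as charge built, in an outer-sphere motion that asked for little reorganisation and promised a low barrier with an early-to-central saddle point. It noted that separating charge in the gas phase normally costs energy, yet it reasoned that a tight pair, a stabilised fluorinated anion and a new carbon-hydrogen bond in place of a weak metal-hydride bond paid that cost back. The forecaster judged the step a little downhill.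

Now turn to the calculation. Where does the hydride stand on its way across? C5-H4 comes to 1.80 Å in the transition structure; for C5-H4 at the transition state the forecast stood at 1.68 Å, 0.12 Å too short. At the transition state Ru4-H4 measures 1.77 Å; on Ru4-H4 at the saddle the forecaster named 1.78 Å, which is 0.01 Å too long. And how does H1 take part? O6···H1 is 2.23 Å at the saddle point, and N1-H1 reads 1.02 Å in the transition state. The angle Ru4-H4-C5 measures 142° at the saddle point. No bond lengths are given for the start and the end, as too few were checked.

OrbMol v2 approximates ωB97M-V/def2-TZVPD; a small network taught at that level on like steps corrected the electronic energies. Electronic energies contain no zero-point energy, and a hydrogen moves in this step. Gas-phase electronic energy is meant, measured from the starting minimum. The answer to your opening question is a climb of 1.5 kcal/mol to the saddle point. One conformer and arrangement of the partners was followed, and a lower one is not ruled out. The guess of 6.0 kcal/mol for the barrier ended up 4.5 kcal/mol too high. What of the end of the step? The step ends 7.6 kcal/mol below its start, which leaves a return barrier of 9.1 kcal/mol. For end minus start the guess came to -2.0 kcal/mol, 5.6 kcal/mol too high. At the end H1 is still on N1 and holds O6, and the two ions lie together as a pair. It is not drawn, but at the end H4 is still held by Ru4 as well. How far can you trust that barrier? One barrier of the step, forward or back, lies near the error of the method.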